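`C/[N:9]=[C:4](\c1cccc([N+](=O)[O-])c1)[N:8]=[N+:6]=[N-:1]>>C[n:9]1[c:4](-c2cccc([N+](=O)[O-])c2)[n:8][n:6][n:1]1`

`C/[N:9]=[C:4](\C(F)(F)F)[N:8]=[N+:6]=[N-:1]>>C[n:9]1[c:4](C(F)(F)F)[n:8][n:6][n:1]1`

Taken from left to right as drawn, each of the two reactions is an azide-tetrazole ring closure.

One group separates these two: C4 bears a 3-nitrophenyl group in the 3-nitrophenyl member and a trifluoromethyl group in the trifluoromethyl member. On the left-hand side, both members are open chains. A methyl group sits on N9, N9 is drawn double to C4, and C4 carries the azide chain, which runs from N8 through N6 to N1. N6 has a formal positive charge and N1 a formal negative one.

On the right-hand side, both members are tetrazoles, each a five-membered ring of four nitrogens and one carbon. The methyl group now stands on a ring nitrogen. The new bond is N9-N1, which joins the two ends of the chain and closes the ring. No bond between two atoms is gone, as the same neighbours stay linked and one new link appears. With the ring written in alternating single and double bonds, N9-C4 and N8-N6 each drop to a single bond and C4-N8 rises to a double bond. The formal charges on N6 and N1 are gone on this side. In both members and on both sides, the changed group is attached directly to C4, an atom whose bonds change, and C4 stands next to N9, one end of the new bond.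

Two reaction energies within 1.0 kcal/mol of each other are too close to call; otherwise the more negative one is named as the lower; right-hand side less left-hand side, taken between the reactant and the product, each at its lowest located minimum: that is either member's reaction energy; only the level changes; the reaction energies stay electronic and in the gas phase; the structures of reactants and products were optimised once, at B3LYP-D3(BJ)/def2-SVP, and both levels use them.

At B3LYP/def2-SVP the 3-nitrophenyl member shows a reaction energy of -17.8 kcal/mol, the trifluoromethyl member one of -14.9 kcal/mol; the difference comes to 2.9 kcal/mol, and the lower value belongs to the 3-nitrophenyl member.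

The 3-nitrophenyl member's reaction energy at B3LYP-D3(BJ)/def2-SVP amounts to -18.1 kcal/mol, the trifluoromethyl member's to -15.4 kcal/mol; the 3-nitrophenyl member's reaction energy is the lower of the two, by 2.7 kcal/mol.

The difference, the trifluoromethyl member's reaction energy less the 3-nitrophenyl member's, is itself a reaction energy: that of a formal exchange, the trifluoromethyl member's reaction run forwards and the 3-nitrophenyl member's run backwards.

As the level changes, the 3-nitrophenyl member's reaction energy shifts by -0.3 kcal/mol, the trifluoromethyl member's by -0.5 kcal/mol; the difference reads +2.9 kcal/mol at B3LYP/def2-SVP and +2.7 kcal/mol at B3LYP-D3(BJ)/def2-SVP and so changes by 0.2 kcal/mol.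

For this class the count runs over 447 pairs, which draw on 391 reactions: this change of level shifts a reaction energy by 0.7 kcal/mol and the difference within a pair by 0.1 kcal/mol, median sizes; in eight pairs out of ten the difference changes by at most 0.1 kcal/mol; a lower member is named at B3LYP/def2-SVP in 166 pairs; at B3LYP-D3(BJ)/def2-SVP that member stays lower in 159, gives way in none, and the call is too close in 7; the pairs counted for the class include this pair.

In the case of one more pair from this class, the difference at B3LYP-D3(BJ)/def2-SVP can be put equal to the one at B3LYP/def2-SVP, a rule that is off by 0.1 kcal/mol or less eight times out of ten; in 159 of the 166 ranked pairs the lower member stays the same; for a single reaction energy the median shift is 0.7 kcal/mol: at least twice a difference's 0.1 kcal/mol; the 0.1 kcal/mol reflects how the differences scatter, not how accurate either level is.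

Carried over unchanged, this pair's difference would be off by 0.2 kcal/mol, outside the 0.1 kcal/mol allowed; and the 3-nitrophenyl member keeps the lower reaction energy from B3LYP/def2-SVP to B3LYP-D3(BJ)/def2-SVP.

How often such an estimate holds was counted on some computed cases of the class; for further cases it may hold less often.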